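Notes to self on this fork, starting from the drawing. The ring partner is `O=C1CC[N+:9](=[CH2:2])[N-:6]1`, a five-membered ring. Its methylene end C2 hangs on the positively charged ring nitrogen N9. N9 is bonded to the negatively charged ring nitrogen N6, and N6 sits right beside the carbonyl carbon. The other partner is the alkyne `CC(C)[C:4]#[CH:1]`. C1 and C4 are the two ends of its triple bond: C1 is the terminal carbon with its hydrogen, and C4 carries the isopropyl group.

C2, N9 and N6 stand in a row, and the alkyne can add across the two outer atoms in two ways. Two bonds form on each path. On the path named substituted carbon at carbon, C2-C4 and N6-C1 form, as drawn in `O=C1CC[N+:9](=[CH2:2])[N-:6]1.CC(C)[C:4]#[CH:1]>>CC(C)[C:4]1=[CH:1][N:6]2C(=O)CC[N:9]2[CH2:2]1`. On the path named substituted carbon at nitrogen, C2-C1 and N6-C4 form, as drawn in `O=C1CC[N+:9](=[CH2:2])[N-:6]1.CC(C)[C:4]#[CH:1]>>CC(C)[C:4]1=[CH:1][CH2:2][N:9]2CCC(=O)[N:6]21`. On both paths C2-N9 drops to a single bond. Both products keep C1 and C4 joined by a double bond.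

From the structures alone, the carbonyl group would draw charge away from N6 and the ring partner would react through its empty orbital. The forecaster reasoned that this orbital would be largest on C2. It reasoned that the alkyne would use its filled orbital, largest on C1. The forecaster expected that the best match would join C1 to C2 and send C4 to N6. The forecaster judged that C4 would also find a more open approach at N6 than at C2, which is probably mistaken, as C2 is a bare methylene end while N6 sits in the ring beside the carbonyl group. The forecaster expected that the substituted carbon at nitrogen path would have the lower barrier, and it guessed a figure for the gap.

What follows is electronic energy at ωB97M-V/def2-TZVP on geometries from B3LYP-D3(BJ)/def2-SVP in the gas phase, with each barrier counted from the separated molecules, wherever nothing else is named. The blind forecast that the substituted carbon at nitrogen path would have the lower barrier holds: the barrier in electronic energy above the separated molecules at ωB97M-V/def2-TZVP//B3LYP-D3(BJ)/def2-SVP in the gas phase on the substituted carbon at nitrogen path, 7.8 kcal/mol, is lower than that on the substituted carbon at carbon path, 11.1 kcal/mol. On the size of the gap, the blind forecast of 3.0 kcal/mol for the gap by which the substituted carbon at nitrogen path would lie below the other, both barriers taken in electronic energy above the separated molecules at ωB97M-V/def2-TZVP//B3LYP-D3(BJ)/def2-SVP in the gas phase, came out 0.3 kcal/mol too small, which counts as a hit.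

Now to the geometry of the forming bonds. One optimised structure has 2.20 Å for C2-C4 and 2.25 Å for N6-C1 at the transition state of the substituted carbon at carbon path. The other has 2.14 Å for C2-C1 and 2.42 Å for N6-C4 at the transition state of the substituted carbon at nitrogen path.

Setting the two barriers side by side, the substituted carbon at nitrogen path is favoured over the substituted carbon at carbon path, of the paths computed. For the gap itself, the barrier in electronic energy above the separated molecules at ωB97M-V/def2-TZVP//B3LYP-D3(BJ)/def2-SVP in the gas phase of the substituted carbon at nitrogen path lies 3.3 kcal/mol below that of the substituted carbon at carbon path.

What sets the two transition states apart? Next question: how far have the bonds come? Bond orders are Wiberg bond orders in the IAO basis, at B3LYP-D3(BJ)/def2-SVP. The mean share of their change in bond order that the two forming bonds have made at the transition state of the substituted carbon at carbon path, 29%, and that at the transition state of the substituted carbon at nitrogen path, 27%, are about the same. The transition state is early in both paths.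

How evenly do the two bonds of each path move? The synchronicity at the transition state of the substituted carbon at carbon path, 0.86, is larger than that at the transition state of the substituted carbon at nitrogen path, 0.71. Looking inside the second path, at the transition state of the substituted carbon at nitrogen path, N6-C4 is less advanced than C2-C1.

Now the two products, `CC(C)C1=CN2C(=O)CCN2C1` and `CC(C)C1=CCN2CCC(=O)N12`. The reaction energy in electronic energy between the separate, relaxed molecules of the two sides at ωB97M-V/def2-TZVP//B3LYP-D3(BJ)/def2-SVP in the gas phase on the substituted carbon at carbon path, -58.2 kcal/mol, is higher than that on the substituted carbon at nitrogen path, -60.8 kcal/mol.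

One more pair of barriers to keep beside the others: the barrier in electronic energy above the separated molecules at B3LYP-D3(BJ)/def2-SVP in the gas phase on the substituted carbon at carbon path, 6.9 kcal/mol, is higher than that on the substituted carbon at nitrogen path, 2.7 kcal/mol.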